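The N-vinyl nitrile imine `C[C:2]#[N+:7][N-:5][C:3](C)=[C:9](C)[CH3:10]` has a methyl group on the nitrile carbon C2, a methyl group on C3, and two methyl groups on the far vinyl carbon C9, one of them with C10 as its carbon. On the other side of the step stands the azine `C/[CH:2]=[N:7]/[N:5]=[C:3](/C)[C:9](C)=[CH2:10]`. As drawn, from left to right, this step is a [1,6] shift of hydrogen from a methyl group, cis to the dipole on the far carbon of the vinyl group, to the nitrile carbon of an N-vinyl nitrile imine, giving an azine. This shift is one of two rival steps of this nitrile imine, and this calculation does not show it to beat the other, ring closure to a 4H-pyrazole.

Six atoms make up the chain from C10 through C9, C3, N5 and N7 to C2. H10-C2 is the new bond on the product side, and H10-C10 is gone. C2 now bears the former H10 beside its methyl group, and C10 is left as a methylene end. C10-C9 rises to a double bond, and C9-C3 drops to a single bond. C3-N5 rises to a double bond. The positive charge drawn on N7 and the negative charge drawn on N5 are gone in the azine. N7-C2 is drawn triple on the left and double on the right.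

Throughout this class one molecule becomes another; for both reaction energies the reactant side's energy is taken off the product side's: a difference between the reactant and the product, each at its lowest located minimum; the geometries, the harmonic frequencies and the energies all come from one level, B3LYP-D3(BJ)/def2-SVP in the gas phase. A correction of +0.4 kcal/mol leads from this step's reaction energy of -19.8 kcal/mol in electronic energy to -19.4 kcal/mol with zero-point energy. The correction is a change in zero-point energy, the energy that every vibration keeps even at absolute zero: as many molecules leave as entered, and what changes is how stiff the vibrations are. Whatever the class, over 17,607 computed steps in which one molecule becomes another, the largest with 26 non-hydrogen atoms, the corrections have 0.0 kcal/mol as their median, and four in five of them lie from -0.9 kcal/mol to +1.9 kcal/mol; a step of an unknown class can go by the rule by the count of molecules: its electronic reaction energy alone, with a margin of 1.9 kcal/mol. +0.7 kcal/mol is the median correction of 99 counted steps of this one class; four in five of them lie from +0.3 kcal/mol to +1.0 kcal/mol; this step lies inside that range. To estimate the reaction energy with zero-point energy of a further step of this class, add 0.7 kcal/mol to its electronic reaction energy and allow a margin of 0.4 kcal/mol (how far that range reaches from its median: at least four in five of the counted steps stay within that margin); neither margin says how accurate a reaction energy is at this level: each measures the spread of the correction; a class whose margin is over half of its median (0.4 kcal/mol on 0.7 kcal/mol) settles the correction's sign in four cases of five and leaves its size between +0.3 kcal/mol and +1.0 kcal/mol: the sign carries over, the amount does not. On this step the rule by the count of molecules adds nothing: -19.8 kcal/mol against -19.4 kcal/mol computed, 0.4 kcal/mol apart, inside the count's margin of 1.9 kcal/mol. By the class's median, -19.8 kcal/mol plus 0.7 kcal/mol, the estimate for this step is -19.1 kcal/mol: a gap of 0.3 kcal/mol to the computed -19.4 kcal/mol, inside the class's margin of 0.4 kcal/mol; of the two the class's rule lands nearer. This step's electronic reaction energy is better taken from ωB97M-V/def2-TZVP, which on the same geometries gives -27.9 kcal/mol.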